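`C[CH2:9][S:7][S@@:5](C)=[O:4]`

An ethyl group sits on S7 and a methyl group sits on S5, next to O4, in `C[CH2:9][S:7][S@@:5](C)=[O:4]>>C[CH:9]=[S:7].C[S:5][OH:4]`. The step drawn here, read from left to right, is a syn elimination of a thiosulfinate over five centres, giving a thiocarbonyl compound and a sulfenic acid. In the reactant `C[CH2:9][S:7][S@@:5](C)=[O:4]`, C9 is the methylene carbon of that ethyl group, bearing H9, a second hydrogen and a methyl group. S5 is drawn as a stereocentre, bonded to S7, O4 and its methyl group. H9 passes from C9 to O4: H9-C9 breaks and H9-O4 forms. S7-S5 breaks, and that separates the two products. C9-S7 rises to a double bond in the thiocarbonyl compound `C[CH:9]=[S:7]`. S5-O4 drops to a single bond in the sulfenic acid `C[S:5][OH:4]`, where O4 bears the former H9 and S5 is bonded to O4 and the methyl group. At the saddle point H9, C9, S7, S5 and O4 form a ring of five atoms. No structure was relaxed in a solvent model: each such model acts on the gas-phase geometries as they are; the level is B3LYP-D3(BJ)/def2-SVP throughout, and the kind of energy is electronic; a barrier is counted from the reactant at its lowest located minimum. This step's barrier is 18.0 kcal/mol in a conductor-like polarizable continuum model of acetonitrile and 17.5 kcal/mol in the SMD (solvation model based on density) continuum model of acetonitrile, a shift of -0.5 kcal/mol with the change of model. Looking at all 89 counted steps of this class, the shift of the barrier has -0.5 kcal/mol as its median and -0.7 kcal/mol to -0.3 kcal/mol as the span of eight in ten; this step belongs to those counted and lies within that span. Turning to a further step of this class, the barrier in the conductor-like model of acetonitrile less 0.5 kcal/mol serves as the estimate of the one in the SMD model of acetonitrile; the margin that goes with the estimate is 0.2 kcal/mol, the span's greatest distance from the median; the margin tells how well the one model's barrier can stand in for the other's, nothing on either model's accuracy. For the step at hand, 18.0 kcal/mol less 0.5 kcal/mol gives 17.5 kcal/mol, the very value computed in the SMD model of acetonitrile, to the tenth; had nothing been taken off, 0.5 kcal/mol would lie between the two. Oxidised sulfur needs a larger basis than def2-SVP. On the same geometries the more reliable ωB97M-V/def2-TZVP puts this step's gas-phase barrier 11.3 kcal/mol higher than B3LYP-D3(BJ)/def2-SVP does.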